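`C[C:8](=O)[O:3]/[CH:6]=[CH:2]\[C:1](c1ccc(Cl)cc1)=[O:5]`

Let us start at the board with what sits on what. An acetyl group sits on O3, O3 sits on the alkene carbon C6, C6 carries a double bond to C2, and C2 is joined to C1, the carbonyl carbon that bears O5 and a para-chlorophenyl ring. We write the step out as drawn: `C[C:8](=O)[O:3]/[CH:6]=[CH:2]\[C:1](c1ccc(Cl)cc1)=[O:5]>>C[C:8](=O)[O:5]/[C:1](c1ccc(Cl)cc1)=[CH:2]\[CH:6]=[O:3]`. On the right the acetyl carbon C8 sits on O5, and O3 has become an aldehyde oxygen on C6. Reading the two sides against each other, O5-C8 forms, O3-C8 breaks, C1-C2 rises to a double bond, C6-O3 rises to a double bond, O5-C1 drops to a single bond and C2-C6 drops to a single bond.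

As drawn, from left to right, this step is a 1,5-shift of an acyl group between the two oxygens of an enol ester of a 1,3-dicarbonyl compound.

What should this cost? The forecaster reasoned that O5 would be a weak nucleophile. It mistakenly thought that the lone pairs of O5 would be delocalized toward the enol ester and the aryl ring, when in fact conjugation pushes electron density from those groups toward O5. The forecaster judged that C8 would be only moderately electrophilic. The forecaster expected a hard climb for O5 to reach C8.

And where should the step end? The forecaster reasoned that the reactant would keep the aryl ketone as its more stabilized carbonyl. The forecaster argued that the product would sacrifice the carbonyl-aryl conjugation. Styrene-type conjugation should compensate only in part, and the step should be modestly uphill.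

For all that follows, the level is ωB97M-V/def2-TZVP//B3LYP-D3(BJ)/def2-SVP in the gas phase and the energies are given in electronic energy, unless something else is named; a barrier is counted from the reactant at its lowest located minimum. The calculation gives a barrier in electronic energy above the reactant at its lowest located minimum at ωB97M-V/def2-TZVP//B3LYP-D3(BJ)/def2-SVP in the gas phase that comes to 16.2 kcal/mol. The blind forecast of 32.0 kcal/mol for the barrier in electronic energy above the reactant at its lowest located minimum at ωB97M-V/def2-TZVP//B3LYP-D3(BJ)/def2-SVP in the gas phase was 15.8 kcal/mol too high.

Now we walk through the kinds of energy. Zero-point energy is the vibrational energy that a molecule keeps even in its lowest vibrational level. With that term included, we have a barrier in electronic energy with zero-point energy above the reactant at its lowest located minimum at ωB97M-V/def2-TZVP//B3LYP-D3(BJ)/def2-SVP in the gas phase that comes to 15.7 kcal/mol. Enthalpy brings us to a barrier in enthalpy above the reactant at its lowest located minimum at ωB97M-V/def2-TZVP//B3LYP-D3(BJ)/def2-SVP in the gas phase that comes to 15.0 kcal/mol. Turning to free energy, we write down a barrier in free energy (harmonic, 1 atm) above the reactant at its lowest located minimum at ωB97M-V/def2-TZVP//B3LYP-D3(BJ)/def2-SVP in the gas phase that comes to 18.3 kcal/mol. The low modes come next, and here we have a barrier in free energy (low modes after Grimme, 1 atm) above the reactant at its lowest located minimum at ωB97M-V/def2-TZVP//B3LYP-D3(BJ)/def2-SVP in the gas phase that comes to 17.1 kcal/mol.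

The standard state is the last thing we vary. The harmonic treatment then gives a barrier in free energy (harmonic, 1 M) above the reactant at its lowest located minimum at ωB97M-V/def2-TZVP//B3LYP-D3(BJ)/def2-SVP in the gas phase that comes to 18.3 kcal/mol. Beside it we write a barrier in free energy (low modes after Grimme, 1 M) above the reactant at its lowest located minimum at ωB97M-V/def2-TZVP//B3LYP-D3(BJ)/def2-SVP in the gas phase that comes to 17.1 kcal/mol.

The minimum at the reactant end of the path is a starting point of its own, and from it we count a barrier in electronic energy above the minimum at the reactant end of the path at ωB97M-V/def2-TZVP//B3LYP-D3(BJ)/def2-SVP in the gas phase that comes to 14.5 kcal/mol.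

Now, where does the step lead? The step ends at a 1.1 kcal/mol reaction energy in electronic energy between the minima at the two ends of the path at ωB97M-V/def2-TZVP//B3LYP-D3(BJ)/def2-SVP in the gas phase. We also note a 0.1 kcal/mol reaction energy in electronic energy between the minima at the two ends of the path at B3LYP-D3(BJ)/def2-SVP in the gas phase. We also have a 2.7 kcal/mol reaction energy in electronic energy between the separate, relaxed molecules of the two sides at ωB97M-V/def2-TZVP//B3LYP-D3(BJ)/def2-SVP in the gas phase. On that last quantity, the blind forecast of 4.0 kcal/mol for the reaction energy in electronic energy between the separate, relaxed molecules of the two sides at ωB97M-V/def2-TZVP//B3LYP-D3(BJ)/def2-SVP in the gas phase was 1.3 kcal/mol too high, which counts as a hit.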